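Look at the reactant, `[H]/N=[C:4](\C)[CH2:3]/[C:8](O)=[CH:6]\C`, and see what sits on the reacting atoms. C4 is the imine carbon: it is double-bonded to nitrogen and carries a methyl group. C3 is a methylene group between C4 and C8. C8 carries the hydroxyl group and is double-bonded to C6, and C6 carries a methyl group and one hydrogen.

Now put the product, `[H]/N=[C:4](\C)[C@@H:6](C)[C:8](O)=[CH2:3]`, beside it. What has to change? C3-C4 breaks and C4-C6 forms. C3-C8 rises to a double bond, and C8-C6 drops to a single bond. The hydroxyl group sits on C8 on both sides. The four reacting atoms C4, C3, C8 and C6 form a ring of four at the saddle point.

What would you say about that saddle point from the drawings alone? A forecaster who saw only the structures pictured C4 as partly bonded to both C3 and C6. It reasoned that the migrating carbon could not overlap well with both at once, so both partial bonds should be long and the shift should be costly. The forecaster argued that the hydroxyl group would push electron density into the three-carbon unit and that the imine nitrogen would pull density from C4, so the cost should stay below that of a plain homolysis. The forecaster thought the bond to the unsubstituted C3 would be harder to maintain than the incipient bond to the substituted C6. It therefore expected the breaking bond to be the shorter of the two and to be the further along in bond order.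

How long are the two bonds at the saddle point? The calculation gives this comparison: C3-C4 at the transition state, 2.13 Å, is shorter than C4-C6, 2.17 Å. On the forming bond, the blind forecast of 2.28 Å for C4-C6 at the transition state is 0.11 Å longer than the calculated value and counts as a hit. On the breaking bond, the forecast of 2.15 Å for C3-C4 is 0.02 Å longer than the calculated value and counts as a hit.

Lengths alone do not tell you how far a bond has changed, so you need a second yardstick, and its definition: by bond order is meant the Wiberg bond order in the IAO basis, by charge the IAO charge, at B3LYP-D3(BJ)/def2-SVP on the data set's geometries. On that yardstick the calculation gives the following shares: C3-C4 stands at 64% of its change in bond order at the transition state, and C4-C6 stands at 34% of its change in bond order. On the two changing bonds: the blind forecast that C3-C4 would be further along than C4-C6 at the transition state holds: at the transition state, C3-C4 is further along than C4-C6. And the two bonds of the three-carbon unit? The calculation finds a bond order of 1.25 for C3-C8 at the transition state and a bond order of 1.20 for C8-C6. Where does the charge sit? The calculation puts 0.27 e on C4, with -0.43 e on C3 and -0.27 e on C6. Which side does the saddle point look like? On the average, on average the two forming and breaking bonds stand at 49% of their change in bond order, and this is a central transition state.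

Only now do you ask about energy, and one convention comes with it: unless something else is named, an energy here is an electronic energy at B3LYP-D3/TZVP in the gas phase, and a barrier is counted from the reactant as the data set optimised it on its own. Bond orders and charges are ours, at B3LYP-D3(BJ)/def2-SVP on the geometries of the RGD1 data set; the energies are that set's own, at B3LYP-D3/TZVP; the set assigned the saddle point to this reaction with a trained classifier, and it reports no path followed from it at a DFT level. How high is the barrier? The calculation gives a barrier in electronic energy at B3LYP-D3/TZVP in the gas phase (above the reactant as the data set optimised it on its own) that comes to 80.8 kcal/mol. On the barrier, the blind forecast of 41.0 kcal/mol for the barrier in electronic energy at B3LYP-D3/TZVP in the gas phase (above the reactant as the data set optimised it on its own) lies 39.8 kcal/mol under the calculated value. How do the two sides compare? The calculation gives a 0.9 kcal/mol reaction energy in electronic energy at B3LYP-D3/TZVP in the gas phase (between the molecules of the two sides, each as the data set optimised it on its own). For the way back, it gives a reverse barrier in electronic energy at B3LYP-D3/TZVP in the gas phase (above the product as the data set optimised it on its own) that comes to 79.9 kcal/mol.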